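`[CH:9]#[N+:7][O-:3].C1CC[C:2](=[S:5])CC1>>C1CC[C:2]2(CC1)[O:3][N:7]=[CH:9][S:5]2`

`Br[C:9]#[N+:7][O-:3].C1CC[C:2](=[S:5])CC1>>Br[C:9]1=[N:7][O:3][C:2]2(CCCCC2)[S:5]1`

The two reactions shown share their class: either one, taken from left to right as drawn, is a 1,3-dipolar cycloaddition of a nitrile oxide to a thiocarbonyl group.

Both reactions share the same thione partner and the same reacting atoms. On the left-hand side of each stand two molecules: cyclohexanethione, whose ring carbon C2 bears S5 through a double bond, and a nitrile oxide, in which C9 is triple-bonded to N7 and N7 carries O3, with a formal positive charge on N7 and a formal negative charge on O3. On the right-hand side of each stands one molecule, in which C2, O3, N7, C9 and S5 make a ring of five atoms, with C2 shared with the six-membered carbocycle as a spiro centre. Two bonds are new on the right-hand side: C9-S5 and O3-C2. As drawn, no link between two atoms is gone altogether: S5-C2 drops to a single bond, C9-N7 is a double bond on the right-hand side, and the formal charges on N7 and O3 are gone. The one changed group is a hydrogen atom in the hydrogen member and a bromine atom in the bromo member. On each side it sits directly on C9, an atom whose bonds change: at the carbon end of the nitrile oxide on the left, and in the new ring between N7 and S5 on the right.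

One definition serves both members: right-hand side less left-hand side, taken between the separate, relaxed molecules of the two sides; gas phase and electronic energy are common to the four reaction energies; the same structures, those optimised at B3LYP-D3(BJ)/def2-SVP, are used at both levels; which member has the lower, that is the more negative, reaction energy is said only for differences above 1.0 kcal/mol.

The hydrogen member's reaction energy at B3LYP-D3(BJ)/def2-SVP amounts to -42.1 kcal/mol, the bromo member's to -47.8 kcal/mol, so that the bromo member lies 5.7 kcal/mol lower.

At B3LYP-D3(BJ)/def2-TZVP the hydrogen member shows a reaction energy of -39.4 kcal/mol, the bromo member one of -45.9 kcal/mol, so that the bromo member lies 6.5 kcal/mol lower.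

Run the bromo member's reaction forwards and the hydrogen member's backwards, on paper: the energy of that exchange is the bromo member's reaction energy less the hydrogen member's.

As the level changes, the hydrogen member's reaction energy shifts by +2.7 kcal/mol, the bromo member's by +1.9 kcal/mol; the difference was -5.7 kcal/mol and becomes -6.5 kcal/mol: a change of 0.8 kcal/mol.

The count for this class covers 83 pairs built from 59 reactions: this change of level shifts a reaction energy by 2.0 kcal/mol and the difference within a pair by 0.5 kcal/mol, median sizes; in eight pairs out of ten the difference changes by at most 0.8 kcal/mol; of 55 pairs with a lower member at B3LYP-D3(BJ)/def2-SVP, that member is still the lower at B3LYP-D3(BJ)/def2-TZVP in 50, the other one in none, and the call is too close in 5; this pair was itself counted for the class.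

If a further pair from the class is to be judged, no correction is applied: the difference at B3LYP-D3(BJ)/def2-SVP is taken over at B3LYP-D3(BJ)/def2-TZVP, and eight times out of ten that misses by 0.8 kcal/mol or less; the ranking is kept in 50 of 55 ranked pairs; one reaction energy alone shifts by 2.0 kcal/mol in the median, at least double the 0.5 kcal/mol of a difference; the 0.8 kcal/mol reflects how the differences scatter, not how accurate either level is.

This pair's own difference changes by 0.8 kcal/mol between the two settings, within the rule's 0.8 kcal/mol; the ranking is the same both times: the bromo member lies lower at B3LYP-D3(BJ)/def2-SVP and at B3LYP-D3(BJ)/def2-TZVP.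

How often such an estimate holds was counted on some computed cases of the class; for further cases it may hold less often.

B3LYP-D3(BJ)/def2-TZVP puts the reaction energies too high: on the same geometries ωB97M-V/def2-TZVP gives -48.4 kcal/mol for the hydrogen member and -55.6 kcal/mol for the bromo member.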